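`COC[C:5](/[CH:9]=[CH:1]\[CH:8]=[CH2:6])=[C:4]=O`

Which bonds have to be made and broken among C4, C5, C9, C1, C8 and C6? Read them off this step: `COC[C:5](/[CH:9]=[CH:1]\[CH:8]=[CH2:6])=[C:4]=O>>COC[C:5]1=[CH:9][CH:1]=[CH:8][CH2:6][C:4]1=O`. The step drawn here, read from left to right, is a six-electron ring closure of a dienylketene to a cyclohexa-2,4-dienone.

Now walk along the chain with me, atom by atom, on the left side of the arrow. The chain starts at the ketene unit: C4 carries its oxygen by a double bond and is joined to C5 by a second double bond. C5 then has a single bond to C9. C9 and C1 share a double bond, C1 and C8 share a single bond, and C8 and C6 share a double bond, which ends the chain at a methylene carbon, C6.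

So what is made? C4-C6 forms, and it is the one new bond of the step. What is broken? No bond breaks outright: every pair of atoms joined on the left stays joined on the right. What changes among those pairs is the bond order. C4-C5 drops to a single bond. C5-C9 rises to a double bond. C9-C1 drops to a single bond. C1-C8 rises to a double bond. C8-C6 drops to a single bond. Now count the atoms in the loop you have closed: the product has a six-membered ring of carbons, C4, C5, C9, C1, C8 and C6.

What does this step carry at those atoms? C5 bears the one substituent of the chain, a methoxymethyl group, joined through its methylene carbon. That group sits right next to C4, the atom that takes the new bond, and it stays on C5 in the product. C4 has its oxygen and nothing else beyond its carbon neighbours, and it keeps that oxygen as the ring's carbonyl group. C9, C1 and C8 each carry one hydrogen. C6 carries two hydrogens and keeps both as the ring's methylene carbon, between C8 and C4. Across the C9-C1 double bond, C5 and C8 are drawn cis. In the product, C5 and C9 share the ring double bond next to the carbonyl carbon C4, and C1 and C8 share the other one.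

At B3LYP-D3(BJ)/def2-SVP in the gas phase: electronic energies, counted from the minimum at the reactant end of the path; a bond's progress is the share made of its change in Wiberg bond order between the path's two ends. The barrier comes to 6.0 kcal/mol, the reaction energy to -31.8 kcal/mol. The saddle point has C4-C6 at 2.23 Å (bond order 0.27). There the forming bond has come 26% of its way; in its class, 94 steps computed alike, the median is 28% and eight of ten lie between 25% and 29%: this step lies at the lower edge of that span. Of these steps the half with a reaction energy of -28.2 kcal/mol or under has its saddle points at a median of 27%, the other half at 28%: in this class the two halves do not part clearly; this step is of the more downhill half. Three classes computed alike, in the order of their median reaction energies, each with that median and with the median of how far the bonds have come at its saddle points: a Diels-Alder reaction with an alkyne as the dienophile, 78 steps: -54.9 kcal/mol, 29%; this step's class, 94 steps: -28.2 kcal/mol, 28%; a [1,5]-sigmatropic shift of a silyl group around a cyclopentadiene ring, 152 steps: +1.4 kcal/mol, 51%.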